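`[N-:4]=[N+:8]=[O:5].COc1ccc(C[C:1]#[CH:9])cc1`

Notes for later: nitrous oxide and the alkyne, starting from the drawing. On the alkyne, C9 bears only its hydrogen. C1 bears a methylene, and that methylene links it to a benzene ring with a methoxy group in the para position. In the other molecule N4 is the terminal nitrogen with the formal negative charge, N8 is the central nitrogen with the formal positive charge, and O5 is the other end. The reaction as drawn: `[N-:4]=[N+:8]=[O:5].COc1ccc(C[C:1]#[CH:9])cc1>>COc1ccc(C[c:1]2[n:4][n:8][o:5][cH:9]2)cc1`. The step drawn here, read from left to right, is a 1,3-dipolar cycloaddition of nitrous oxide to an alkyne. Two bonds form: O5-C9 and N4-C1. So N4 ends up on the carbon next to the methylene, and O5 on the carbon with the hydrogen. The product holds a five-membered ring.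

Next, what a blind forecaster made of these structures. The forecaster reasoned that nitrous oxide is a poor partner for this ring closure. It reasoned that the stable linear molecule would pay heavily to bend. Mixing its low-lying and compact orbitals with those of the alkyne should cost a great deal as well. The forecaster thought the methylene would insulate the triple bond from the ring, so the alkyne should be only weakly activated. The forecaster judged that these costs would decide the barrier.

For the reaction energy, the forecaster argued that the two new bonds should outweigh the lost alkyne bond. The new ring should bring some stabilization too. The forecaster expected the weak nitrogen-oxygen bond in the ring to pull the other way. Nitrous oxide should also give up stabilization of its own. The forecaster concluded that the step should run downhill and that it should release less than with a more ordinary dipole.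

A word on convention first: barriers are counted from the separated molecules; unless something else is named they are given in electronic energy, in the gas phase, at ωB97M-V/def2-TZVP//B3LYP-D3(BJ)/def2-SVP. For the saddle point of the ring closure, the calculation arrives at a 28.7 kcal/mol barrier in electronic energy above the separated molecules at ωB97M-V/def2-TZVP//B3LYP-D3(BJ)/def2-SVP in the gas phase. The blind forecast of 27.0 kcal/mol for the barrier in electronic energy above the separated molecules at ωB97M-V/def2-TZVP//B3LYP-D3(BJ)/def2-SVP in the gas phase lies 1.7 kcal/mol under the calculated value and counts as a hit.

What do other levels make of the same structures? Keeping the structures of the saddle point and of the minima on both sides as B3LYP-D3(BJ)/def2-SVP gave them, the barrier in electronic energy above the separated molecules in the gas phase is 23.1 kcal/mol at B3LYP-D3(BJ)/def2-SVP, 25.6 kcal/mol at B3LYP/6-31G(d), 28.9 kcal/mol at M06-2X/6-311+G(d,p), 32.1 kcal/mol at M06-2X/def2-TZVP and 28.7 kcal/mol at ωB97M-V/def2-TZVP. Counting from the geometry's own level, going from B3LYP-D3(BJ)/def2-SVP to B3LYP/6-31G(d)//B3LYP-D3(BJ)/def2-SVP, in electronic energy in the gas phase, raises the barrier, counted from the separated molecules, by 2.5 kcal/mol. Likewise, going from B3LYP-D3(BJ)/def2-SVP to M06-2X/6-311+G(d,p)//B3LYP-D3(BJ)/def2-SVP, in electronic energy in the gas phase, raises the barrier, counted from the separated molecules, by 5.8 kcal/mol. In the same way, going from B3LYP-D3(BJ)/def2-SVP to M06-2X/def2-TZVP//B3LYP-D3(BJ)/def2-SVP, in electronic energy in the gas phase, raises the barrier, counted from the separated molecules, by 9.0 kcal/mol.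

The continuum media come last. Going from the gas phase to a conductor-like polarizable continuum model of acetonitrile at B3LYP-D3(BJ)/def2-SVP, in electronic energy, raises the barrier, counted from the separated molecules, by 1.7 kcal/mol. Next, going from the gas phase to the SMD (solvation model based on density) continuum model of acetonitrile at B3LYP-D3(BJ)/def2-SVP, in electronic energy, moves the barrier, counted from the separated molecules, by 0.6 kcal/mol, which counts as about the same. Then, going from the gas phase to a conductor-like polarizable continuum model of toluene at B3LYP-D3(BJ)/def2-SVP, in electronic energy, moves the barrier, counted from the separated molecules, by 1.0 kcal/mol, which counts as about the same. Finally, going from the gas phase to the SMD (solvation model based on density) continuum model of toluene at B3LYP-D3(BJ)/def2-SVP, in electronic energy, moves the barrier, counted from the separated molecules, by 0.0 kcal/mol, which counts as about the same.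

Now to where the step leads, the closed ring. The path ends with a reaction energy in electronic energy between the minima at the two ends of the path at ωB97M-V/def2-TZVP//B3LYP-D3(BJ)/def2-SVP in the gas phase that comes to -42.5 kcal/mol. The geometry's own level has a reaction energy in electronic energy between the minima at the two ends of the path at B3LYP-D3(BJ)/def2-SVP in the gas phase that comes to -40.9 kcal/mol. The calculation also holds a reaction energy in electronic energy between the separate, relaxed molecules of the two sides at ωB97M-V/def2-TZVP//B3LYP-D3(BJ)/def2-SVP in the gas phase that comes to -45.4 kcal/mol. The blind forecast of -31.0 kcal/mol for the reaction energy in electronic energy between the separate, relaxed molecules of the two sides at ωB97M-V/def2-TZVP//B3LYP-D3(BJ)/def2-SVP in the gas phase lies 14.4 kcal/mol over the calculated value.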